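`CC[N+:1](=[CH2:8])[O-:2].NC(=O)[CH:3]=[CH2:9]>>CC[N:1]1[CH2:8][C@@H:3](C(N)=O)[CH2:9][O:2]1`

`COC(=O)C[N+:1](=[CH2:8])[O-:2].NC(=O)[CH:3]=[CH2:9]>>COC(=O)C[N:1]1[CH2:8][C@@H:3](C(N)=O)[CH2:9][O:2]1`

One class holds both reactions shown: taken from left to right as drawn, either one is a 1,3-dipolar cycloaddition of a nitrone to an alkene.

The single change between the two structures stands on N1: the ethyl member bears an ethyl group there, and the (methoxycarbonyl)methyl member bears a (methoxycarbonyl)methyl group, a methylene carrying the ester group. In each member the left-hand side holds two separate molecules. One is the nitrone, in which N1 carries a formal positive charge and is double-bonded to the methylene carbon C8 and single-bonded to O2, which carries a formal negative charge. The other is the alkene, with the carbamoyl group on C3 and a methylene end at C9. The right-hand side holds one neutral molecule with a ring of five atoms, running N1, C8, C3, C9, O2 and back to N1. Two new bonds close that ring, and they are the same in both members: C8-C3 forms and O2-C9 forms. C8-N1 drops to a single bond. C3-C9 drops to a single bond. The formal charges on N1 and O2 are gone. On the left-hand side the changed group stands on N1, an atom whose bonds change, and on the right-hand side it stands on the same atom, now a ring member between C8 and O2. The ester group lies one atom away from N1, across the methylene.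

A reaction energy is, for both members, the difference between the separate, relaxed molecules of the two sides, left-hand side subtracted from right-hand side; reaction energies are ranked with their signs, the more negative being the lower, and not ranked at 1.0 kcal/mol or less apart; structures are not part of the comparison: reactants and products are the gas-phase ones in both media; the level B3LYP-D3(BJ)/def2-SVP and electronic energy are common to the four reaction energies. The ethyl member's reaction energy in the gas phase amounts to -32.4 kcal/mol, the (methoxycarbonyl)methyl member's to -36.3 kcal/mol: a difference of 3.9 kcal/mol, and the (methoxycarbonyl)methyl member lies lower. For the reaction energy in a conductor-like polarizable continuum model of acetonitrile the calculation returns -26.3 kcal/mol for the ethyl member and -29.2 kcal/mol for the (methoxycarbonyl)methyl member; the difference comes to 2.9 kcal/mol, and the lower value belongs to the (methoxycarbonyl)methyl member. The difference, the (methoxycarbonyl)methyl member's reaction energy less the ethyl member's, is what a formal exchange would cost or give: the (methoxycarbonyl)methyl member's reaction forwards together with the ethyl member's backwards. The step from the gas phase to the conductor-like model of acetonitrile changes the reaction energy of the ethyl member by +6.1 kcal/mol and that of the (methoxycarbonyl)methyl member by +7.1 kcal/mol; the difference reads -3.9 kcal/mol in the gas phase and -2.9 kcal/mol in the conductor-like model of acetonitrile and so changes by 1.0 kcal/mol. For this class the count runs over 286 pairs, which draw on 353 reactions: signs aside, the median is 3.9 kcal/mol for a reaction energy's shift and 0.7 kcal/mol for a difference's change, and 1.4 kcal/mol bounds the change in eight pairs out of ten; a lower member can be named in the gas phase in 195 pairs: in the conductor-like model of acetonitrile the same member is lower in 161, the other in none, and the call is too close in 34; this pair was itself counted. If the pair is a new one of this class, no correction is applied: the difference in the gas phase is taken over in the conductor-like model of acetonitrile, and eight times out of ten that misses by 1.4 kcal/mol or less; of the 195 ranked pairs the ranking survives in 161; one reaction energy alone shifts by 3.9 kcal/mol in the median, at least double the 0.7 kcal/mol of a difference; the counts compare one setting with the other and give no verdict on the continuum model. Held against that rule, this pair's difference changes by 1.0 kcal/mol, within the rule's 1.4 kcal/mol; and the (methoxycarbonyl)methyl member keeps the lower reaction energy from the gas phase to the conductor-like model of acetonitrile.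

How often such an estimate holds was counted on some computed cases of the class; for further cases it may hold less often.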